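`C[Si](C)(C)c1ccc[c:8]([C:4](=O)[N:7]=[N+:3]=[N-:6])c1`

C8-N7 has to be made, and C8-C4 and N7-N3 have to be broken, in the step drawn as `C[Si](C)(C)c1ccc[c:8]([C:4](=O)[N:7]=[N+:3]=[N-:6])c1>>C[Si](C)(C)c1ccc[c:8]([N:7]=[C:4]=O)c1.[N:3]#[N:6]`. As drawn, from left to right, this step is a Curtius rearrangement.

Take the left side atom by atom, and trust only the drawing. C8 is a ring carbon, and it carries the carbonyl carbon C4. C4 carries a chain of three nitrogens, N7, N3 and N6, with the formal plus charge on N3 and the formal minus charge on N6. On the right side, N3 and N6 stand apart as `[N:3]#[N:6]`, and N7 is bonded to both C8 and C4 in `C[Si](C)(C)c1ccc[c:8]([N:7]=[C:4]=O)c1`. C4-N7 is drawn single on the left and double on the right. N3-N6 is drawn double on the left and triple on the right. The trimethylsilyl group on the ring is drawn alike on both sides. The drawing gives the atoms and their bonds at the two ends; it says nothing on when each bond goes, or on the cost.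

Numbers need a stated footing: the level is B3LYP-D3(BJ)/def2-SVP in the gas phase and the energies are given in electronic energy, unless something else is named; a barrier is counted from the minimum at the reactant end of the path. Bond orders are Wiberg bond orders in the IAO basis.

Where on the path does the transition state lie? The transition state comes at 22% of the stretch of the path in which the bonds change, and judged by how far the bond changes have come, the transition state is early. In the calculation the climb to that saddle point is a barrier of 40.8 kcal/mol in electronic energy above the minimum at the reactant end of the path at B3LYP-D3(BJ)/def2-SVP in the gas phase, and beside it stands a barrier of 31.7 kcal/mol in electronic energy above the minimum at the reactant end of the path at ωB97M-V/def2-TZVP//B3LYP-D3(BJ)/def2-SVP in the gas phase.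

A height says nothing about the atoms. Look at N7, which has to let go of N3 and take up C8. Has N7-N3 given way yet, and how much of C8-N7 is there? 24% into the stretch of the path in which the bonds change, the electronic energy at B3LYP-D3(BJ)/def2-SVP in the gas phase stands at 40.5 kcal/mol above the minimum at the reactant end of the path; C8-N7 is 2.09 Å long (bond order 0.22), C8-C4 is 1.56 Å long (0.78), N7-N3 is 1.81 Å long (0.43).

Do N7-N3 and C8-N7 change together, or one after the other? Along the path N7-N3 changes before C8-N7. And N7-N3 against C8-C4? Along the path N7-N3 changes before C8-C4. The path has a single stage. Where along the stretch does each bond reach its midpoint? N7-N3 is half changed at 16% of the stretch of the path in which the bonds change; C8-N7 is half changed at 44% of that stretch; C8-C4 is half changed at 44% of that stretch.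

C8 is the atom to watch next. It has to trade C4 for N7. Is C8-C4 really gone once N7 has reached C8, or does a trace of it remain? 98% into the stretch of the path in which the bonds change, the electronic energy at B3LYP-D3(BJ)/def2-SVP in the gas phase stands at 30.1 kcal/mol below the minimum at the reactant end of the path; C8-N7 is 1.44 Å long (bond order 0.95), C8-C4 is 2.14 Å long (0.05), N7-N3 is 2.72 Å long (0.01). At 98% of that stretch the path is not yet at its end: the energy there lies 15.1 kcal/mol above the minimum at the product end of the path. The calculation gives a reaction energy of -45.2 kcal/mol in electronic energy between the minima at the two ends of the path at B3LYP-D3(BJ)/def2-SVP in the gas phase. B3LYP-D3(BJ)/def2-SVP puts this step's reaction energy too high: on the same geometries ωB97M-V/def2-TZVP gives -53.7 kcal/mol.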